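`C[C:5]1=[C:1]([OH:7])[C:4](=O)NC1=O`

Let us start with the small ring on the board: C1, C4 and C5, the three atoms among which bonds form and break in this step. In the reactant, `C[C:5]1=[C:1]([OH:7])[C:4](=O)NC1=O`, these three sit in a five-membered imide ring. C5 carries the methyl group and is drawn with a double bond to C1. C1 carries the hydroxyl oxygen O7 and is bonded to the carbonyl carbon C4. C4 in turn is bonded to the ring nitrogen.

Now we draw the product beside it, `[H]/[O+:7]=[C-:1]/[C:5]1(C)C(=O)N[C:4]1=O`. Here C4 is attached to C5, and C1 has left the ring. What remains is a four-membered ring, with C5 holding the methyl group, both carbonyl carbons, and the exocyclic C1. So C4-C5 forms and C4-C1 breaks: the carbonyl carbon C4 moves from one end of the old double bond to the other. C1 is drawn with a negative formal charge and O7 with a positive one, and C1-C5 drops to a single bond while C1-O7 rises to a double bond.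

That leaves us with questions we can put to the path. Where do C4-C5 and C4-C1 stand at the middle of the stretch in which the bonds change? Where along that stretch does the transition state lie? How high is the climb? And does the path pass through one stage or several?

Two conventions go up in the corner of the board. For the bonds, by bond order is meant the Wiberg bond order in the IAO basis. For the energies, barriers are counted from the minimum at the reactant end of the path; unless something else is named they are given in electronic energy, in the gas phase, at B3LYP-D3(BJ)/def2-SVP.

We walk out from the reactant end and stop at the middle, watching the two distances from C4 to its neighbours in the three-atom ring. In the calculation, 50% into the stretch of the path in which the bonds change, the electronic energy at B3LYP-D3(BJ)/def2-SVP in the gas phase stands at 81.8 kcal/mol above the minimum at the reactant end of the path; C4-C5 is 1.84 Å long (bond order 0.43), C4-C1 is 1.89 Å long (0.49). On the progress of each bond, C4-C5 is half changed at 50% of the stretch of the path in which the bonds change, and C4-C1 is half changed at 50% of that stretch.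

Have we reached the top of the path at that point? The computed path says that the transition state comes at 61% of that stretch. By the same measure, judged by how far the bond changes have come, the transition state is late.

Next we look beyond the saddle point, again at C4 and its two partners. There, 75% into the stretch of the path in which the bonds change, the electronic energy at B3LYP-D3(BJ)/def2-SVP in the gas phase stands at 81.8 kcal/mol above the minimum at the reactant end of the path; C4-C5 is 1.71 Å long (bond order 0.68), C4-C1 is 2.12 Å long (0.17).

Is there a resting place anywhere between the two ends? As computed, the path has a single stage.

What remains is the height of the climb itself. The path's own top corresponds to a barrier in electronic energy above the minimum at the reactant end of the path at B3LYP-D3(BJ)/def2-SVP in the gas phase that comes to 83.4 kcal/mol. On the same geometries, the second level yields a barrier in electronic energy above the minimum at the reactant end of the path at ωB97M-V/def2-TZVP//B3LYP-D3(BJ)/def2-SVP in the gas phase that comes to 79.7 kcal/mol.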